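The bonds to be made and broken are read off the labelled reaction `CC(=O)O[C:2](=[CH2:9])[CH-:4][N+:1](C)=[CH2:7]>>CC(=O)O[C:2]1=[CH:4][N:1](C)[CH2:7][CH2:9]1`. The step drawn here, read from left to right, is a 1,5-electrocyclisation of a C-vinyl azomethine ylide. On the left stands an open-chain ylide with formal charges of opposite sign on neighbouring atoms: N1 carries the positive charge, and C4, which bears one hydrogen, carries the negative charge. N1 also bears a methyl group and is double-bonded to the methylene end C7. C4 is joined to C2, which bears an acetoxy group through its ester oxygen and is double-bonded to the other methylene end, C9. On the right stands a neutral molecule with a five-membered ring made up of C2, C4, N1, C7 and C9. The one new bond is C7-C9, which closes this ring between the two methylene ends, and no bond breaks. N1-C7 drops to a single bond, C2-C9 drops to a single bond, and C4-C2 rises to a double bond. In the product the acetoxy group stands on C2 of that double bond, and N1 is attached to its other carbon, C4. Each reaction energy is taken between the reactant and the product, each at its lowest located minimum; the comparison is of electronic energies in the gas phase; the geometries come from B3LYP-D3(BJ)/def2-SVP and stay the same at both levels. The reaction energy of this step is -37.2 kcal/mol at B3LYP-D3(BJ)/def2-SVP, -34.2 kcal/mol at B3LYP-D3(BJ)/def2-TZVP, a shift of +3.0 kcal/mol. Among the 124 steps counted for this class, shifts run from +2.3 kcal/mol to +3.9 kcal/mol in eight cases of ten, with a median of +2.9 kcal/mol; among those counted, this step lies inside that span. With a further step of this class in hand, the reaction energy at B3LYP-D3(BJ)/def2-TZVP is estimated as the one at B3LYP-D3(BJ)/def2-SVP plus 2.9 kcal/mol, allowing 1.0 kcal/mol (how far the span above reaches from its median); such a margin covers the move from one level to the other and says nothing of the error left at the second. Worked on this step, -37.2 kcal/mol plus 2.9 kcal/mol makes -34.3 kcal/mol; the calculation at B3LYP-D3(BJ)/def2-TZVP has -34.2 kcal/mol; the difference, 0.1 kcal/mol, is inside the margin.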